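Two bonds have to be made in `CCC/[CH:7]=[N+:2]1\CCC(=O)[N-:8]1.C[N:6]=[CH2:3]>>CCC[C@H:7]1[N:2]2CCC(=O)[N:8]2[N:6](C)[CH2:3]1`: C7-C3 and N8-N6. No bond breaks completely, but C7-N2 and C3-N6 each drop to a single bond. Partner A is `CCC/[CH:7]=[N+:2]1\CCC(=O)[N-:8]1`, which bears N2, C7 and N8, and partner B is `[CH2:3]=[N:6]C`, which bears C3 and N6. As drawn, from left to right, this step is a 1,3-dipolar cycloaddition of an azomethine imine to an imine. This way round is one of two ways in which these two partners could add; calculation alone does not settle which way such partners take in an experiment.

What sits on the reacting atoms? C7 carries a propyl chain and a hydrogen. N2 bears the positive formal charge, and N8, with the negative formal charge, is joined to the carbonyl carbon of the ring. In partner B, C3 is a methylene end and N6 carries a methyl group. In the product, two five-membered rings share a nitrogen-nitrogen bond. Three questions are open: does the path pass through an intermediate, how far has each new bond come at the saddle point, and which partner gives up electrons?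

The path runs in one stage, and the optimised saddle point has a single imaginary frequency of 468i cm-1. That structure has lengths of 1.95 Å for C7-C3 and 2.25 Å for N8-N6 at the transition state. Bond orders are Wiberg bond orders in the IAO basis and charges are IAO charges, at B3LYP-D3(BJ)/def2-SVP. The two new bonds appear there as C7-C3 with a bond order of 0.52 at the transition state and N8-N6 with a bond order of 0.28. For the two drawn double bonds, the same structure has C7-N2 with a bond order of 1.24 and C3-N6 with a bond order of 1.47.

Which of the new bonds has come further? At the transition state, C7-C3 is further along than N8-N6. In terms of progress, C7-C3 has covered 53% of the way to its product bond order at the transition state, and N8-N6 has covered 28% of the way to its product bond order. The two forming bonds have made 41% of their change in bond order on average, and this is a central transition state.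

Which partner gives electrons? Between the frontier orbitals, the gap from the HOMO of partner A to the LUMO of partner B at B3LYP-D3(BJ)/def2-SVP, 5.6 eV, and the gap from the HOMO of partner B to the LUMO of partner A at B3LYP-D3(BJ)/def2-SVP, 5.5 eV, are about the same. In the computed charges, partner A has given up 0.11 e of charge at the transition state, and partner B has taken up 0.11 e of charge at the transition state.

How high is the climb, and where does the step end? The level is ωB97M-V/def2-TZVP//B3LYP-D3(BJ)/def2-SVP in the gas phase, the energies are given in electronic energy and a barrier is counted from the separated molecules, unless something else is named. The calculation gives a 14.5 kcal/mol barrier in electronic energy above the separated molecules at ωB97M-V/def2-TZVP//B3LYP-D3(BJ)/def2-SVP in the gas phase. The step closes with a reaction energy of -17.7 kcal/mol in electronic energy between the separate, relaxed molecules of the two sides at ωB97M-V/def2-TZVP//B3LYP-D3(BJ)/def2-SVP in the gas phase.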